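`c1ccc(C[C@@H:2]2[CH:1]=[N:4][CH2:7]2)cc1`

How far does the barrier of this ring opening differ from one level of theory to another?

Let us start from the drawing, before any energy. The ring of the reactant has four atoms: C1, N4, C7 and C2. C2 carries one hydrogen and a benzyl group, so a methylene links it to a phenyl ring. On one side of C2 stands C1, which carries one hydrogen and is doubly bonded to N4. On the other side stands C7, a methylene bonded to N4. N4 has no substituent beyond its two ring bonds. The step as drawn is `c1ccc(C[C@@H:2]2[CH:1]=[N:4][CH2:7]2)cc1>>c1ccc(C/[CH:2]=[CH:1]\[N:4]=[CH2:7])cc1`.

Now read across the arrow. C2-C7 breaks, and the ring is gone. C2-C1 rises to a double bond. N4-C7 rises to a double bond. C1-N4 drops to a single bond. The benzyl group stays on C2, and the phenyl ring is the same on both sides. The product is an open chain with a methylene end on N4.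

As drawn, from left to right, this step is a four-electron ring opening of a 1-azetine.

The saddle point and the minima on both sides were optimised at B3LYP-D3(BJ)/def2-SVP. Every other level here is a single point on those geometries. That leaves three questions. How high is the saddle point above the reactant? What does each of the other levels give for it? And how far apart in energy do the two sides lie?

Unless something else is named, an energy here is an electronic energy at B3LYP-D3(BJ)/def2-SVP in the gas phase, and a barrier is counted from the reactant at its lowest located minimum.

Take the barrier to begin with. This ring opening has a barrier in electronic energy above the reactant at its lowest located minimum at B3LYP-D3(BJ)/def2-SVP in the gas phase that comes to 38.4 kcal/mol. The first single point brings a barrier in electronic energy above the reactant at its lowest located minimum at B3LYP/6-31G(d)//B3LYP-D3(BJ)/def2-SVP in the gas phase that comes to 39.6 kcal/mol. Beside it stands a barrier in electronic energy above the reactant at its lowest located minimum at B3LYP-D3(BJ)/6-31G(d)//B3LYP-D3(BJ)/def2-SVP in the gas phase that comes to 38.9 kcal/mol. The last of the series brings a barrier in electronic energy above the reactant at its lowest located minimum at M06-2X/6-31G(d)//B3LYP-D3(BJ)/def2-SVP in the gas phase that comes to 42.7 kcal/mol.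

Now the two ends of the step, reactant and open chain. The ring opening has a reaction energy of -10.3 kcal/mol in electronic energy between the separate, relaxed molecules of the two sides at B3LYP-D3(BJ)/def2-SVP in the gas phase. In the same series of single points, the next entry is a reaction energy of -9.0 kcal/mol in electronic energy between the separate, relaxed molecules of the two sides at B3LYP/6-31G(d)//B3LYP-D3(BJ)/def2-SVP in the gas phase. After that comes a reaction energy of -8.6 kcal/mol in electronic energy between the separate, relaxed molecules of the two sides at B3LYP-D3(BJ)/6-31G(d)//B3LYP-D3(BJ)/def2-SVP in the gas phase. The series closes with a reaction energy of -5.0 kcal/mol in electronic energy between the separate, relaxed molecules of the two sides at M06-2X/6-31G(d)//B3LYP-D3(BJ)/def2-SVP in the gas phase.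

That brings us back to your question, which we can answer level by level, in the same order as before. How far does each single point stand from the barrier at the level of the geometries?

Set against B3LYP-D3(BJ)/def2-SVP, B3LYP/6-31G(d)//B3LYP-D3(BJ)/def2-SVP raises the barrier, counted from the reactant at its lowest located minimum, by 1.2 kcal/mol, both in electronic energy in the gas phase. Next, set against B3LYP-D3(BJ)/def2-SVP, B3LYP-D3(BJ)/6-31G(d)//B3LYP-D3(BJ)/def2-SVP moves the barrier, counted from the reactant at its lowest located minimum, by 0.4 kcal/mol, which counts as about the same, both in electronic energy in the gas phase. Finally, set against B3LYP-D3(BJ)/def2-SVP, M06-2X/6-31G(d)//B3LYP-D3(BJ)/def2-SVP raises the barrier, counted from the reactant at its lowest located minimum, by 4.2 kcal/mol, both in electronic energy in the gas phase.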